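Which bonds have to be made and broken between the labelled atoms in `COC(=O)[C@:1]12C[C@](C)(SC)[C@H:5]([CH:8]=[CH:4]1)[O:6][C:2]2=O>>COC(=O)[C:1]1=[CH:4][CH:8]=[CH:5][C@@](C)(SC)C1.O=[C:2]=[O:6]`?

The step drawn here, read from left to right, is a retro-Diels-Alder loss of carbon dioxide from the bicyclic adduct of a 2-pyrone and an alkene.

Two bonds break, C1-C2 and C5-O6, and no pair of atoms that stands apart in the adduct becomes bonded. The other changes are changes of bond order between atoms that are joined from the start. C1-C4 rises to a double bond, C8-C5 rises to a double bond, and C4-C8 drops to a single bond. O6-C2 rises to a double bond as well.

Now take the molecules one at a time. The reactant `COC(=O)[C@:1]12C[C@](C)(SC)[C@H:5]([CH:8]=[CH:4]1)[O:6][C:2]2=O` has two bridgehead carbons, C1 and C5, linked by three bridges. One bridge is C2 and O6, and C2 also carries a carbonyl oxygen. A second is C4 and C8, with one hydrogen on each and a double bond between them. The third is a methylene carbon on C1 and, next to C5, a carbon that carries a methyl group and a methylthio group. C1 bears the methyl ester group, and C5 bears one hydrogen.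

Carbon dioxide, `O=[C:2]=[O:6]`, has C2 between O6 and the former carbonyl oxygen. The other product, `COC(=O)C1=CC=C[C@@](C)(SC)C1`, is a cyclohexadiene with a single six-membered ring.

Barriers are told in electronic energy, at B3LYP-D3(BJ)/def2-SVP; every barrier is taken from the reactant at its lowest located minimum; no structure was relaxed in a solvent model: each such model acts on the gas-phase geometries as they are.

This step has a barrier of 23.3 kcal/mol in a conductor-like polarizable continuum model of acetonitrile and one of 23.8 kcal/mol in the SMD (solvation model based on density) continuum model of acetonitrile: a change of +0.5 kcal/mol.

Across the 400 steps counted in this class, the median shift of the barrier is +0.3 kcal/mol; eight of ten lie between +0.1 kcal/mol and +0.4 kcal/mol; this step belongs to those counted and lies above that span.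

When a further step of the class is taken up, the estimate of the barrier in the SMD model of acetonitrile is the value in the conductor-like model of acetonitrile plus 0.3 kcal/mol; the margin on that is 0.2 kcal/mol, the span's greatest distance from the median; the margin is as wide as the shift scatters in the class and says nothing of a model's accuracy; the margin of this class is larger than half of its median shift (0.2 kcal/mol against 0.3 kcal/mol): in eight of ten counted steps the barrier shifts the same way, by +0.1 kcal/mol at one end and +0.4 kcal/mol at the other.

On the present step 23.3 kcal/mol plus 0.3 kcal/mol comes out at 23.6 kcal/mol; the barrier computed in the SMD model of acetonitrile is 23.8 kcal/mol, a distance of 0.2 kcal/mol, inside the margin; without the 0.3 kcal/mol of the rule the gap is 0.5 kcal/mol; the margin goes by the span's longer side, so a step past the end that lies nearer the median may still be inside it. On the same geometries the more reliable ωB97M-V/def2-TZVP puts this step's gas-phase barrier 7.6 kcal/mol higher than B3LYP-D3(BJ)/def2-SVP does.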